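The groups at the reacting atoms can be read from the reaction as drawn, `C[c:8]1[n:9][n:10][cH:1][n:4][n:5]1.C[C:6](C)=[CH2:11]>>C[C@:8]12[N:9]=[N:10][C@H:1]([N:4]=[N:5]1)[CH2:11][C:6]2(C)C`. In the azine `C[c:8]1[n:9][n:10][cH:1][n:4][n:5]1`, a six-membered ring of two carbon and four nitrogen atoms, C8 bears a methyl group and C1 bears a hydrogen atom. The ring runs C8, N9, N10, C1, N4, N5, so C8 has N9 and N5 as its neighbours in the ring, and C1 has N10 and N4. In the alkene `[CH2:11]=[C:6](C)C`, C6 bears two methyl groups, and C11 is a methylene end with two hydrogen atoms. As drawn, from left to right, this step is a Diels-Alder reaction of an azine with an alkene.

Two bonds form between the molecules, and they join the two ends of the alkene to the two ring carbons that stand opposite each other in the azine. C8-C6 forms between the ring carbon with the methyl group and the alkene carbon with two methyl groups. C1-C11 forms between the ring carbon with the hydrogen atom and the methylene end. C8 and C6 carry no hydrogen atom, whereas C1 carries one and C11 carries two. Within the former azine ring, C8-N5, C8-N9, N4-C1 and N10-C1 each drop to a single bond, while N5-N4 and N9-N10 each rise to a double bond. C6-C11 drops to a single bond. All of these changes belong to the same step, and no atom leaves: the product `C[C:6]1(C)[CH2:11][C@H:1]2[N:4]=[N:5][C@:8]1(C)[N:9]=[N:10]2` holds every atom of both molecules. In this product, C8 and C1 are the bridgeheads of a bicycle with three bridges of two atoms each: N9 and N10, N5 and N4, C6 and C11. Any two of the bridges close a six-membered ring with the bridgeheads. C8 keeps its methyl group and is also bonded to N9, N5 and C6. C6 keeps its two methyl groups and is also bonded to C8 and C11, so these two neighbouring carbons carry three methyl groups between them. C1 keeps its hydrogen atom and is bonded to N10, N4 and C11, and C11 is a methylene group between C1 and C6.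

Counted from the complex of the two partners, the energies are electronic, at B3LYP-D3(BJ)/def2-SVP in the gas phase; how far a bond has come is measured by the share made of its change in Wiberg bond order from end to end of the path. The step has a barrier of 17.1 kcal/mol and a reaction energy of -13.3 kcal/mol. The saddle point in numbers: C8-C6 2.38 Å (bond order 0.27) and C1-C11 2.00 Å (bond order 0.45). At the saddle point the two forming bonds have come 38% of their way on the mean; its class, 210 steps computed alike, has a median of 42%, with eight of ten from 39% to 44%: this step lies at the lower edge of that span, within a point of its end. Of these steps the half with a reaction energy of -7.0 kcal/mol or under has its saddle points at a median of 41%, the other half at 43%: in this class the bonds have come less far at the saddle points of the more downhill steps; this step is of the more downhill half. Three classes, computed alike and ordered by their median reaction energies, each with that median and, behind it, the median of how far the bonds have come at its saddle points: 78 steps of the kind a Diels-Alder reaction with an alkyne as the dienophile: -54.9 kcal/mol, 29%; 94 steps of the kind a six-electron ring closure of a dienylketene to a cyclohexa-2,4-dienone: -28.2 kcal/mol, 28%; this step's own class, 210 steps: -7.0 kcal/mol, 42%. Eight of ten or more of the steps of this step's class keep within 3 points of its median; allow for as much on a next step of the class; less far the more downhill that next step is. For steps of this kind the more reliable ωB97M-V/def2-TZVP puts the reaction energy about 6 kcal/mol lower than B3LYP-D3(BJ)/def2-SVP does, which would make it about -19 kcal/mol for this step. At ωB97M-V/def2-TZVP the median reaction energy for this step's class would be about -13 kcal/mol in place of -7.0 kcal/mol.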